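`C[c:5]1[cH:6][cH:2]c(=O)o[cH:4]1.CO[C:8]#[C:9]C`

Both reactions start from the same ring, `C[c:5]1[cH:6][cH:2]c(=O)o[cH:4]1`. It is a six-membered lactone with a methyl group on C5; C2 stands next to the carbonyl carbon and C4 next to the ring oxygen. Its partner is an alkyne with a methyl group on C9 in both cases: `CO[C:8]#[C:9]C` has a methoxy group on C8, and `C[C:9]#[C:8]Br` has a bromo group there. For the methoxy member the step is drawn as `C[c:5]1[cH:6][cH:2]c(=O)o[cH:4]1.CO[C:8]#[C:9]C>>CO[C:8]1=[C:9](C)[C@H:4]2OC(=O)[C@@H:2]1[CH:6]=[C:5]2C`. Two bonds form, C2-C8 and C4-C9, and the product is a bridged bicycle that keeps the lactone. The group that varies sits on C8, an atom that gains a bond.

What might that one change do? The forecaster reasoned that the lactone carbonyl would pull density out of the ring and that C4 would be the most electrophilic terminus. It reasoned that the oxygen of the methoxy group would push density onto C9, and that C9 would meet C4 as the nucleophilic end. The forecaster thought that bromine would be a weak donor that withdraws inductively, and that the bromo partner would be less nucleophilic and less polarized. It expected the methoxy member to have the lower barrier, and it guessed a figure for the gap.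

Now the barriers. Energies are given in electronic energy at ωB97M-V/def2-TZVP//B3LYP-D3(BJ)/def2-SVP in the gas phase, unless something else is named, and a barrier is counted from the complex of the two partners. The blind forecast that the methoxy member would have the lower barrier holds: the barrier in electronic energy above the complex of the two partners at ωB97M-V/def2-TZVP//B3LYP-D3(BJ)/def2-SVP in the gas phase for the bromo member, 31.1 kcal/mol, is higher than that for the methoxy member, 29.7 kcal/mol. Set side by side, the barrier in electronic energy above the complex of the two partners at ωB97M-V/def2-TZVP//B3LYP-D3(BJ)/def2-SVP in the gas phase of the methoxy member lies 1.4 kcal/mol below that of the bromo member. The blind forecast of 3.0 kcal/mol for the gap by which the methoxy member would lie below the other, both barriers taken in electronic energy above the complex of the two partners at ωB97M-V/def2-TZVP//B3LYP-D3(BJ)/def2-SVP in the gas phase, came out 1.6 kcal/mol too large, which counts as a hit.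

What do the two transition states look like? By bond order is meant the Wiberg bond order in the IAO basis, at B3LYP-D3(BJ)/def2-SVP. The group that varies stands on C8, and the bond to look at is C2-C8. C2-C8 at the transition state of the methoxy member, 2.26 Å, is shorter than that bond at the transition state of the bromo member, 2.30 Å.

How does that bond stand beside the other new bond, C4-C9, within each member? C2-C8 at the transition state of the methoxy member, 2.26 Å, and C4-C9, 2.24 Å, are about the same, and at the transition state of the methoxy member, C4-C9 and C2-C8 are about equally far along. C2-C8 at the transition state of the bromo member, 2.30 Å, is longer than C4-C9, 2.24 Å. Across the pair, the two members are about the same in the C4-C9 distance, the share of its change in bond order that C2-C8 has made and the share of its change in bond order that C4-C9 has made, all at the transition state. As for the position of the saddle point on the path, the transition state is early in both members.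

Where does the step end? The reaction energy in electronic energy between the minima at the two ends of the path at ωB97M-V/def2-TZVP//B3LYP-D3(BJ)/def2-SVP in the gas phase for the methoxy member, -40.8 kcal/mol, is lower than that for the bromo member, -39.3 kcal/mol.

How far does the effect on the barrier hang on the level? The methoxy member has a 28.1 kcal/mol barrier in electronic energy above the complex of the two partners at B3LYP-D3(BJ)/def2-SVP in the gas phase for the methoxy member. The bromo member has a 28.7 kcal/mol barrier in electronic energy above the complex of the two partners at B3LYP-D3(BJ)/def2-SVP in the gas phase for the bromo member.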